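I start at the reactant end and read the two structures as they stand: `C[CH:1]=[N+:5]=[N-:3].CCOC(=O)C[C:7]#[CH:8]>>CCOC(=O)C[C:7]1=[CH:8][N:3]=[N:5][C@@H:1]1C`. The step drawn here, read from left to right, is a 1,3-dipolar cycloaddition of a diazo compound to an alkyne.

I take the diazo compound on the left. C1 carries a methyl group and one hydrogen, and it is joined to N5. N5 is joined to the terminal atom N3. N5 bears the positive formal charge and N3 the negative one. Now the alkyne. C8 is its terminal carbon, with one hydrogen. C7 carries a methylene group, and that methylene leads on to the ethyl ester.

Next I read the right side. I find a ring of five atoms there: C1, C7, C8, N3 and N5. I walk round it once to be sure. C1 is bonded to C7, C7 to C8, C8 to N3, N3 to N5, and N5 back to C1. That walk commits me. C1-C7 forms. N3-C8 forms. Each new bond joins one molecule to the other. C1-N5 is drawn double on the left and single on the right. C7-C8 is drawn triple on the left and double on the right. The ester chain and the methyl group are drawn alike on both sides, so I set them aside.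

That is all the drawing can tell me. I fix my terms now. Unless the sentence names something else, read every energy as electronic energy at B3LYP-D3(BJ)/def2-SVP in the gas phase and every barrier as measured from the complex of the two partners. The bond orders are of Wiberg's kind, in the IAO basis.

My eye goes to the two gaps, C1-C7 and N3-C8. In the calculation, once 2% of the stretch of the path in which the bonds change lies behind, the electronic energy at B3LYP-D3(BJ)/def2-SVP in the gas phase has come to 11.1 kcal/mol above the complex of the two partners; C1-C7 measures 2.65 Å (bond order 0.06), N3-C8 measures 2.60 Å (0.06).

I move on to the summit of the path. Where does the transition state lie? The transition state lies at 31% of the stretch of the path in which the bonds change.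

How high is it? The climb comes out as a barrier of 18.6 kcal/mol in electronic energy above the complex of the two partners at B3LYP-D3(BJ)/def2-SVP in the gas phase. Beside it stands a barrier of 20.2 kcal/mol in electronic energy above the complex of the two partners at ωB97M-V/def2-TZVP//B3LYP-D3(BJ)/def2-SVP in the gas phase.

Is this transition state early or late? At the transition state the two forming bonds stand, on average, at 26% of their change in bond order; under 40% counts as early and over 60% as late, so it is early; the per cent of the stretch measures something else, the place on the way.

I go on down the product side of the path. What do C1-C7 and N3-C8 look like past the transition state? Along the computed path, once 76% of the stretch of the path in which the bonds change lies behind, the electronic energy at B3LYP-D3(BJ)/def2-SVP in the gas phase has come to 18.5 kcal/mol below the complex of the two partners; C1-C7 measures 1.69 Å (bond order 0.89), N3-C8 measures 1.88 Å (0.79).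

At 76% of that stretch the path is not yet at its end: the energy there lies 31.6 kcal/mol above the minimum at the product end of the path. The step comes out with a -50.1 kcal/mol reaction energy in electronic energy between the minima at the two ends of the path at B3LYP-D3(BJ)/def2-SVP in the gas phase.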